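Question: for the addition of a diazo compound across the double bond of an enol ether, how high is the barrier, how long are the two forming bonds at the saddle point, and where on the path does that saddle point lie?

The forecaster could see the drawn structures, the list of bonds that change, and the level and medium for which an answer was wanted; it could see no number of the calculation. The reaction is `[CH2:7]=[N+:1]=[N-:2].CCO[C:6](C)=[CH2:4]>>CCO[C@:6]1(C)[N:2]=[N:1][CH2:7][CH2:4]1`, and partner A is `[CH2:7]=[N+:1]=[N-:2]`, which bears N1, N2 and C7, and partner B is `[CH2:4]=[C:6](C)OCC`, which bears C4 and C6. As drawn, C6 carries an ethoxy group and a methyl group, while C4 and C7 are methylene carbons. Two new bonds, C7-C4 and N2-C6, form. The product `CCO[C@@:6]1(C)[CH2:4][CH2:7][N:1]=[N:2]1` therefore holds a ring of five atoms, made of C6, N2, N1, C7 and C4.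

From the structures alone the forecaster reasoned toward the two lengths by looking at the substituents. It thought of C7 as the nucleophilic end of the three-atom unit. The forecaster argued that the ethoxy oxygen would push electron density toward C4, and that C6 would take on some cationic character supported by the oxygen lone pair. The forecaster judged the two groups on C6 to be in the way of the incoming nitrogen. It concluded that the distance between C7 and C4 should be appreciably the shorter of the two at the saddle point.

For the barrier, the forecaster assumed that the parent addition to a bare alkene would be fairly easy. It reasoned that a donor-substituted alkene should be a somewhat poorer match for this three-atom unit, and that the double substitution at C6 should add some further cost. The barrier was expected to lie a little above the parent case.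

For the position of the saddle point, the forecaster thought the reaction would release much energy, since two pi bonds would be traded for two sigma bonds. It expected the saddle point to come early, with both new bonds still long.

Now the calculation, beginning with geometry. The reacting atoms form a ring of five atoms at the transition state. The optimised saddle point has C7-C4 measuring 2.21 Å at the transition state. On this carbon-carbon distance, the forecast of 2.20 Å for C7-C4 was 0.01 Å too short, which counts as a hit. The other closing contact appears as N2-C6 measuring 2.42 Å. The forecast of 2.60 Å for N2-C6 was 0.18 Å too long. For scale, the finished ring has C7-C4 measuring 1.53 Å at the product end of the path and N2-C6 measuring 1.51 Å.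

The energies need a convention: what follows is electronic energy at ωB97M-V/def2-TZVP on geometries from B3LYP-D3(BJ)/def2-SVP in the gas phase wherever nothing else is named, with each barrier counted from the complex of the two partners. The climb from the two partners to the saddle point is found as a 23.8 kcal/mol barrier in electronic energy above the complex of the two partners at ωB97M-V/def2-TZVP//B3LYP-D3(BJ)/def2-SVP in the gas phase. As to its height, the blind forecast of 15.0 kcal/mol for the barrier in electronic energy above the complex of the two partners at ωB97M-V/def2-TZVP//B3LYP-D3(BJ)/def2-SVP in the gas phase was 8.8 kcal/mol too low. The ring closure ends with a reaction energy in electronic energy between the minima at the two ends of the path at ωB97M-V/def2-TZVP//B3LYP-D3(BJ)/def2-SVP in the gas phase that comes to -35.8 kcal/mol.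

What remains is the place of the saddle point on the path, which is read from the bond orders; bond orders are Wiberg bond orders in the IAO basis and charges are IAO charges, at B3LYP-D3(BJ)/def2-SVP. In these terms C7-C4 has made 36% of its change in bond order at the transition state, and N2-C6 has made 26% of its change in bond order. Over both contacts, the two forming bonds have made 31% of their change in bond order on average. Regarding the position, the blind forecast that the transition state would be early holds: this is an early transition state.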